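What did the forecaster have to go on? The drawn structures, the list of bonds that change, and the questions put to it. It saw no energy, no length and no bond order. The reactants are `C#C[CH:8]=[C:5]=[CH2:2]` and `[O:9]=[CH2:7]`, and the product is the single molecule `C#C[C:8]#[C:5][CH2:2][O:9][CH3:7]`.

What do the drawings say by themselves? In the reactant, C8 carries H8 and an ethynyl group, and it is joined by a double bond to C5, which is joined by another double bond to the methylene carbon C2. In the product the former H8 sits on C7. C8-H8 breaks, and C7-H8 forms. C2-O9 forms as well. C5-C8 is drawn double in the reactant and triple in the product. C2-C5 drops to a single bond, and C7-O9 drops to a single bond. The six reacting atoms, C8, H8, C7, O9, C2 and C5, make up a ring at the transition state.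

How did the forecaster argue toward the barrier? The forecaster reasoned that this ring would have to span a three-carbon unit that is linear, so that C5 would have to bend. It thought the polarity mismatched too: the hydrogen would go to the carbonyl carbon, where a carbon partner would normally be expected to attach. The oxygen would meanwhile have to attack an unactivated terminal carbon. The forecaster concluded that the barrier should lie above that of an ordinary reaction of this type. It expected some help from the ethynyl group on C8, which it thought would conjugate with the developing triple bond.

How did it argue toward the look of the transition state? The forecaster judged that a high barrier paired with a limited release of energy should give a central transition state. It expected H8 to sit roughly between its two carbons, with C8-H8 stretched accordingly. The forecaster thought that C2-O9 should be substantially formed, since it pictured the oxygen attack building up the electron density that releases the hydrogen.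

Bond orders (Wiberg, IAO basis) and IAO charges are ours, at B3LYP-D3(BJ)/def2-SVP on the geometries of the RGD1 data set. The saddle point and the energies are that set's own: electronic energies at B3LYP-D3/TZVP in the gas phase, each side as the set optimised it, each molecule on its own. The set assigned the saddle point to this reaction with a trained classifier, and it reports no path followed from it at a DFT level.

Where does H8 sit at the saddle point? The optimised structure has a C8-H8 distance of 1.38 Å at the transition state. The forecast of 1.40 Å for C8-H8 is 0.02 Å longer than the calculated value and counts as a hit. On the other side of the hydrogen stands a C7-H8 distance of 1.32 Å.

What is the separation between oxygen and the methylene carbon? The same geometry shows a C2-O9 distance of 1.93 Å. For this contact, the forecast of 1.90 Å for C2-O9 is 0.03 Å shorter than the calculated value and counts as a hit.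

What do the bond orders say about the three bonds that form or break? The hydrogen is held by a C8-H8 bond order of 0.40 and a C7-H8 bond order of 0.51. Between the two forming bonds, the bond order of C2-O9 at the transition state, 0.44, is smaller than that of C7-H8, 0.51. Expressed as shares, C8-H8 has made 56% of its change in bond order at the transition state, and C7-H8 has made 54% of its change in bond order. About the two bonds to hydrogen: at the transition state, C8-H8 and C7-H8 are about equally far along. For the carbon-oxygen contact, C2-O9 has made 46% of its change in bond order at the transition state.

And the three bonds that only change their order? The analysis yields a C5-C8 bond order of 2.12, a C2-C5 bond order of 1.49 and a C7-O9 bond order of 1.37.

Where does that place the saddle point as a whole? On average the three forming and breaking bonds stand at 52% of their change in bond order. The six changes give a synchronicity of 0.94 at the transition state. On its position between the two sides, the blind forecast that the transition state would be central holds: the saddle point is central.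

What do the energies come to? The step has a -8.2 kcal/mol reaction energy. The way back faces a reverse barrier of 46.1 kcal/mol above the product. In the forward direction the calculation finds a 37.9 kcal/mol barrier above the separate reactants. Against that figure, the blind forecast of 55.0 kcal/mol for the barrier lies 17.1 kcal/mol over the calculated value.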